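Question: in the step `C[CH:4]=[CH2:3].[H]/N=C(\C)[CH:7](C)[CH3:1]>>[H]/N=C(\C)[C:7](C)=[CH2:1].C[CH2:4][CH3:3]`, which bonds change between which atoms, and how high is the barrier? What changes in this step is this: two carbon-hydrogen bonds form, two carbon-hydrogen bonds break, a carbon-carbon single bond becomes a double bond and a carbon-carbon double bond becomes a single bond; the class of this step holds steps that start from two molecules, taken from a public data set and computed anew, that share one pattern of such changes with it. For the class it counts which bonds change and which of them share an atom, nothing else in the molecules; no member has more than 10 non-hydrogen atoms. In propene, `[CH2:3]=[CH:4]C`, the double bond joins C4, which carries a methyl group and one hydrogen, to C3, a methylene end. The other molecule, `[H]/N=C(\C)[CH:7](C)[CH3:1]`, is an imine whose nitrogen bears one hydrogen. The imine carbon carries a methyl group and is bonded to C7. C7 bears H7, a methyl group and C1, and C1 is itself a methyl carbon, with H1 as one of its three hydrogens. H7 and H1 stand on neighbouring carbons, and the carbons that take them up, C4 and C3, are neighbours as well. H7-C7 and H1-C1 break; C4-H7 and C3-H1 form. At the saddle point C7, H7, C4, C3, H1 and C1 form a ring of six atoms. C4-C3 drops to a single bond. New in `[H]/N=C(\C)[C:7](=[CH2:1])C` is the double bond from C7, which now bears the methyl group and the imine carbon, to C1, now a methylene end. In propane, `C[CH2:4][CH3:3]`, C4 is now a methylene carbon between two methyl groups, one of them C3. One level throughout, B3LYP-D3(BJ)/def2-SVP, gas phase, geometries and harmonic frequencies included; in this class two molecules meet at the saddle point; each barrier is taken from the separated molecules. The zero-point energy is the vibrational energy left at absolute zero; the saddle point's share less the starting point's is added to the electronic barrier. This step's barrier goes from 37.9 kcal/mol in electronic energy to 35.2 kcal/mol with zero-point energy: by -2.7 kcal/mol. 74 steps of the class are counted: their median correction is -3.3 kcal/mol, and four of five run from -4.0 kcal/mol to -2.7 kcal/mol; this step's correction lies at the upper end of that range. To estimate a further step of this class, take 3.3 kcal/mol off its electronic barrier and expect to be within 0.7 kcal/mol, as for at least four in five counted steps. For this step the median correction gives 34.6 kcal/mol, the computed barrier 35.2 kcal/mol: a gap of 0.6 kcal/mol, inside the margin. For steps of this kind the more reliable ωB97M-V/def2-TZVP puts the electronic barrier about 10 kcal/mol higher than B3LYP-D3(BJ)/def2-SVP does, which would make it about 48 kcal/mol for this step.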